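Draw the starting material as `COc1cccc([C:3]([S:8][CH2:9][CH:4]=[CH2:7])=[CH2:1])c1` and look at what sits around the reacting atoms. C3 carries the methoxyphenyl ring directly, with the methoxy group meta to C3 on that ring. C3 is also double-bonded to a bare terminal methylene, C1, and single-bonded to the sulfur S8. On its other side, S8 holds an allyl group: the methylene C9, then C4, then the terminal methylene C7, with C4 and C7 joined by a double bond. So the molecule has two carbon-carbon double bonds, one on each side of the sulfur.

The change as drawn is `COc1cccc([C:3]([S:8][CH2:9][CH:4]=[CH2:7])=[CH2:1])c1>>COc1cccc([C:3](=[S:8])[CH2:1][CH2:7][CH:4]=[CH2:9])c1`. The two terminal carbons meet: C1-C7 forms and S8-C9 breaks. C3-S8 rises to a double bond and C9-C4 rises to a double bond. C1-C3 drops to a single bond and C4-C7 drops to a single bond. What comes out is the thioketone `[CH2:9]=[CH:4][CH2:7][CH2:1][C:3](=[S:8])c1cccc(OC)c1`, with a butenyl chain on C3 and the aryl ring untouched.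

C1, C3, S8, C9, C4 and C7 make up the ring of six atoms at the transition state. Both paths make and break the same bonds and start from the same molecule. They go by two names, chair and boat, after the form of cyclohexane that these six atoms roughly take at the saddle point.

From the structures alone, the forecaster reasoned that a boat would eclipse the central atoms of the ring. It expected that a chair would keep the two partial bonds staggered. The forecaster expected that the chair path would have the lower barrier. It argued that the long bonds at sulfur would soften the distinction compared with an all-carbon ring. It guessed a figure for the gap on that footing.

The setting, unless another is named: electronic energy, ωB97M-V/def2-TZVP//B3LYP-D3(BJ)/def2-SVP, the gas phase, with a barrier measured from the reactant at its lowest located minimum. On the order of the two paths, the blind forecast that the chair path would have the lower barrier holds: the barrier in electronic energy above the reactant at its lowest located minimum at ωB97M-V/def2-TZVP//B3LYP-D3(BJ)/def2-SVP in the gas phase on the chair path, 26.0 kcal/mol, is lower than that on the boat path, 32.2 kcal/mol. The blind forecast of 3.0 kcal/mol for the gap by which the chair path would lie below the other, both barriers taken in electronic energy above the reactant at its lowest located minimum at ωB97M-V/def2-TZVP//B3LYP-D3(BJ)/def2-SVP in the gas phase, came out 3.2 kcal/mol too small.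

In the calculation, the barrier in electronic energy above the reactant at its lowest located minimum at ωB97M-V/def2-TZVP//B3LYP-D3(BJ)/def2-SVP in the gas phase of the boat path lies 6.2 kcal/mol above that of the chair path, and the chair path is favoured over the boat path, of the paths computed. Read from a second set of energies, the barrier in electronic energy above the reactant at its lowest located minimum at B3LYP-D3(BJ)/def2-SVP in the gas phase on the chair path, 19.3 kcal/mol, is lower than that on the boat path, 24.3 kcal/mol. Where the two paths finish, the reaction energy in electronic energy between the reactant and the product, each at its lowest located minimum at ωB97M-V/def2-TZVP//B3LYP-D3(BJ)/def2-SVP in the gas phase on the chair path, -2.4 kcal/mol, and that on the boat path, -2.4 kcal/mol, are about the same.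

Now to the two saddle points themselves. For the new bond, C1-C7 at the chair transition state, 2.10 Å, is shorter than that bond at the boat transition state, 2.19 Å. For the breaking bond, S8-C9 at the chair transition state, 2.28 Å, is shorter than that bond at the boat transition state, 2.41 Å. As for how far each bond has come, by bond order is meant the Wiberg bond order in the IAO basis, at B3LYP-D3(BJ)/def2-SVP. On the new bond, the share of its change in bond order that C1-C7 has made at the chair transition state, 46%, is larger than that at the boat transition state, 40%. On the breaking bond, the share of its change in bond order that S8-C9 has made at the boat transition state, 57%, is larger than that at the chair transition state, 48%. Within the chair alone, at the chair transition state, S8-C9 and C1-C7 are about equally far along. Placed along the whole reaction, the transition state is central in both paths.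

Does the S8-C9 distance at the transition state go along with the barrier here?

In this pair the lower barrier in electronic energy above the reactant at its lowest located minimum at ωB97M-V/def2-TZVP//B3LYP-D3(BJ)/def2-SVP in the gas phase goes with the shorter S8-C9 distance at the transition state.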